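You asked: how does the barrier of this sulfur ylide elimination respond when the group on the carbanion carbon goes from isopropyl to isobutyl?

Let us read the drawing before any number. Take the isopropyl member as `CC[S+:7]([CH2:1][CH3:4])[CH-:9]C(C)C>>[CH2:4]=[CH2:1].CC[S:7][CH2:9]C(C)C`. C9 is the negatively charged carbon beside the positive sulfur S7. Three drawn bonds change: H4-C9 forms, H4-C4 breaks and C1-S7 breaks, which leaves ethylene and a neutral thioether. The varied group sits on C9, an atom that gains a bond. In `CC[S+:7]([CH-:9]C(C)C)[CH2:1][CH3:4]` the isopropyl group puts its branching carbon directly on C9. In `CC[S+:7]([CH-:9]CC(C)C)[CH2:1][CH3:4]` the isobutyl group has a methylene between C9 and its branching carbon. Nothing else differs between the two.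

The forecaster reasoned that alkyl groups on the neighbouring carbon would destabilize the carbanion. It reasoned that the isopropyl reactant would then be the higher-energy and more reactive base, and that this would lower the barrier counted from it. The forecaster argued that the two methyls near C9 should also raise the isopropyl barrier a little. It judged that the effect on the carbanion should outweigh this. The forecaster expected the isopropyl member to have the lower barrier, and it guessed a size for the gap.

Unless something else is named, an energy here is an electronic energy at ωB97M-V/def2-TZVP on geometries from B3LYP-D3(BJ)/def2-SVP in the gas phase and a barrier is counted from the reactant at its lowest located minimum. The blind forecast that the isopropyl member would have the lower barrier holds: the barrier in electronic energy above the reactant at its lowest located minimum at ωB97M-V/def2-TZVP//B3LYP-D3(BJ)/def2-SVP in the gas phase for the isopropyl member, 19.1 kcal/mol, is lower than that for the isobutyl member, 20.3 kcal/mol. On the margin between the members, the blind forecast of 1.5 kcal/mol for the gap by which the isopropyl member would lie below the other, both barriers taken in electronic energy above the reactant at its lowest located minimum at ωB97M-V/def2-TZVP//B3LYP-D3(BJ)/def2-SVP in the gas phase, came out 0.3 kcal/mol too large, which counts as a hit. Between the two members, the barrier in electronic energy above the reactant at its lowest located minimum at ωB97M-V/def2-TZVP//B3LYP-D3(BJ)/def2-SVP in the gas phase of the isopropyl member lies 1.2 kcal/mol below that of the isobutyl member.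

Now let us look inside each transition state. The bond orders are of Wiberg's kind, in the IAO basis, at B3LYP-D3(BJ)/def2-SVP. The changed group stands on C9. The bond to ask about next is H4-C9, with its partner H4-C4 on the other side of the moving hydrogen. H4-C4 at the transition state of the isopropyl member, 1.22 Å, is shorter than H4-C9, 1.70 Å, and H4-C4 at the transition state of the isobutyl member, 1.23 Å, is shorter than H4-C9, 1.69 Å. Around H4, at the transition state of the isopropyl member, H4-C4 and H4-C9 are about equally far along, and H4-C4 and H4-C9 are about equally far along at the transition state of the isobutyl member.

Then comes the sulfur end, C1-S7. At the transition state of the isopropyl member, H4-C9 is less advanced than C1-S7, and at the transition state of the isopropyl member, C1-S7 is further along than H4-C4. At the transition state of the isobutyl member, C1-S7 is further along than H4-C9, and at the transition state of the isobutyl member, C1-S7 is further along than H4-C4.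

Looking at all three bonds at once, the two members are about the same in the H4-C9 distance, the H4-C4 distance, the C1-S7 distance, the mean share of their change in bond order that the three forming and breaking bonds have made and the synchronicity, all at the transition state. As for the place on the path, the transition state is early in both members.

The step ends at ethylene and the thioether, and there the reaction energy in electronic energy between the separate, relaxed molecules of the two sides at ωB97M-V/def2-TZVP//B3LYP-D3(BJ)/def2-SVP in the gas phase for the isobutyl member, -25.9 kcal/mol, is higher than that for the isopropyl member, -27.3 kcal/mol. Finally, the barrier in electronic energy above the reactant at its lowest located minimum at B3LYP-D3(BJ)/def2-SVP in the gas phase for the isobutyl member, 10.9 kcal/mol, and that for the isopropyl member, 10.1 kcal/mol, are about the same.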